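As drawn, the step `CC(=O)[CH:1]=[N+:9]=[N-:5].NC(=O)[CH:6]=[CH2:3]>>CC(=O)[C@H:1]1[N:9]=[N:5][CH2:3][C@H:6]1C(N)=O` has an acetyl group on C1 and a primary amide group on C6, and these two carbons are the ones that end up bonded to each other. In `CC(=O)[CH:1]=[N+:9]=[N-:5]` the carbon C1 carries one hydrogen and the acetyl group, and it is doubly bonded to N9, which is doubly bonded in turn to the terminal N5. The formal charges of this diazo unit stand on its nitrogens: plus on N9, minus on N5. In `[CH2:3]=[CH:6]C(N)=O` the alkene has two unlike ends: C6 carries one hydrogen and the amide group, while C3 is an unsubstituted methylene end. The carbonyl carbons of the acetyl and amide groups are attached directly to C1 and C6, so each group stands next to a reacting atom, and neither group has a bond that changes as drawn.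

Reading across the arrow, C1 joins C6 and N5 joins C3, so two new bonds form, C1-C6 and N5-C3. The three-atom unit C1, N9, N5 and the two-atom unit C6, C3 close on each other, which is the connectivity of a cycloaddition. The C1-N9 bond drops to a single bond, and C6-C3 drops to a single bond. N9-N5 is drawn as a double bond on both sides of the arrow. No bond breaks in the drawing, and both nitrogens stay in the molecule. The product `CC(=O)[C@H:1]1[N:9]=[N:5][CH2:3][C@H:6]1C(N)=O` is a ring of five atoms, running C1, N9, N5, C3, C6, with the formal charges gone and the acetyl and amide groups on adjacent ring carbons. It is drawn with a defined configuration at C1 and at C6. At the saddle point the reacting atoms form a ring of five atoms.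

Each number in a solvent rests on single points at the gas-phase geometries, in electronic energy at B3LYP-D3(BJ)/def2-SVP, and is set against the gas phase; the barrier is counted from the complex of the two partners; up to 0.5 kcal/mol counts as about the same. The calculation finds a barrier of 21.2 kcal/mol in the gas phase. In acetonitrile the conductor-like model lowers the barrier by 1.3 kcal/mol and SMD lowers it by 2.2 kcal/mol. In toluene the conductor-like model lowers the barrier by 0.7 kcal/mol and SMD lowers it by 1.2 kcal/mol. In the conductor-like model the barrier comes out 0.6 kcal/mol lower in acetonitrile than in toluene. Charges are IAO charges. The labelled atoms are C1, N9 and N5 of the diazo unit and C6 and C3 of the alkene; at them C1-C6 and N5-C3 form, C1-N9 and C6-C3 drop to single bonds, and N9-N5 is drawn double on both sides of the arrow. At the transition state the labelled atoms bear 0.24 e less charge, signs aside, than at the reactant end of the path. Of every 100 steps computed alike whose labelled atoms bear over 0.10 e less charge, signs aside, at the transition state, acetonitrile in the conductor-like model lowers the barrier in 31, leaves it about the same in 38 and raises it in 31: this step is one of the 31 with the lower barrier; in SMD acetonitrile lowers this step's barrier.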